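Look at the groups around the carbonyl in this drawing: `Cl[C:7]1=[C:1](c2ccccc2)[CH2:8][C:2](=[O:6])[CH2:9]1>>[O+:6]#[C-:2].Cl[C:7](=[CH2:9])[C:1](c1ccccc1)=[CH2:8]`. As drawn, from left to right, this step is a cheletropic loss of carbon monoxide from a cyclic ketone to a diene. What sits next to the carbonyl carbon, C2? You find two methylene carbons, C8 and C9, and C2 itself carries the carbonyl oxygen, O6. The ketone is a five-membered ring, closed by C1 and C7, which share the ring's double bond. What do these two atoms carry? C1 bears a phenyl group and C7 a chlorine atom. C8 is joined to C1 and C9 to C7, so the two methylene carbons have different neighbours. Which bonds break? Two: C9-C2 and C8-C2. C2 and O6 leave as carbon monoxide, with a formal negative charge on its carbon and a formal positive charge on its oxygen; C2-O6 is drawn double in the ketone and triple in carbon monoxide. What becomes of the four carbons left behind? C9-C7 rises to a double bond, C1-C8 rises to a double bond, and C7-C1 drops to a single bond. As its zero a barrier has the reactant at its lowest located minimum; every barrier here is an electronic energy at B3LYP-D3(BJ)/def2-SVP; the geometries are those optimised in the gas phase, and a solvent model enters by single-point energies on them. In the gas phase this step's barrier is 56.6 kcal/mol; in a conductor-like polarizable continuum model of toluene it is 57.6 kcal/mol; the shift with the change of medium is +1.0 kcal/mol. Looking at all 453 counted steps of this class, the median of the shifts is +1.1 kcal/mol, and +0.6 kcal/mol to +1.4 kcal/mol is the span of eight in ten; this step is one of the counted; it lies within that span. For a further step that belongs to this class, the barrier in the conductor-like model of toluene is estimated as the one in the gas phase plus 1.1 kcal/mol, the margin being 0.5 kcal/mol (so far does the span reach from its median); no error of a continuum model is in that margin, only the spread of the shift. On the present step 56.6 kcal/mol plus 1.1 kcal/mol comes out at 57.7 kcal/mol; the calculation in the conductor-like model of toluene gives 57.6 kcal/mol; the gap, 0.1 kcal/mol, lies inside the margin; without the 1.1 kcal/mol of the rule the gap is 1.0 kcal/mol.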